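`C[N+:8](C)([O-:2])[CH2:5][CH2:9]C1CC1`

Which of the bonds H9-O2, H9-C9 and C5-N8 are made and which are broken in `C[N+:8](C)([O-:2])[CH2:5][CH2:9]C1CC1>>C[N:8](C)[OH:2].C1CC1[CH:9]=[CH2:5]`? The step drawn here, read from left to right, is a Cope elimination. H9-O2 forms; H9-C9 and C5-N8 break. The reactant `C[N+:8](C)([O-:2])[CH2:5][CH2:9]C1CC1` is an amine oxide. N8 carries a formal positive charge and four substituents: two methyl groups, O2 with a formal negative charge, and C5. C5 is a methylene carbon joined to C9, and C9 carries H9, one further hydrogen and the cyclopropyl group. H9 passes from C9 to O2. The product `C[N:8](C)[OH:2]` is a hydroxylamine: N8 is neutral and bears the two methyl groups and O2, and O2, also neutral, bears H9. The other product, `[CH2:5]=[CH:9]C1CC1`, is an alkene with C5 as its terminal methylene carbon and the cyclopropyl group on C9. C9-C5 rises to a double bond.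

Reaction energies are differences between the separate, relaxed molecules of the two sides; one set of geometries, optimised at B3LYP-D3(BJ)/def2-SVP, serves both levels; the comparison is of electronic energies in the gas phase. At B3LYP/def2-SVP this step's reaction energy is -1.2 kcal/mol; at B3LYP-D3(BJ)/def2-SVP it is 5.3 kcal/mol: the reaction energy shifts by +6.5 kcal/mol; the two levels give the reaction energy opposite signs. For this class (61 counted steps), shifts run from +6.5 kcal/mol to +10.3 kcal/mol in eight cases of ten, with a median of +8.2 kcal/mol; this step, one of those counted, lies at the lower end of that span. As to a further step of the class, the reaction energy at B3LYP-D3(BJ)/def2-SVP is estimated as the one at B3LYP/def2-SVP plus 8.2 kcal/mol, usually to within 2.1 kcal/mol, as far as that span reaches from the median; such a margin covers the move from one level to the other and says nothing of the error left at the second. This step by the rule: -1.2 kcal/mol plus 8.2 kcal/mol comes to 7.0 kcal/mol; at B3LYP-D3(BJ)/def2-SVP the calculation gives 5.3 kcal/mol; the two values lie 1.7 kcal/mol apart, inside the margin.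

How often such an estimate holds was counted on some computed cases of the class; for further cases it may hold less often.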